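`[H]/[N:3]=[CH:9]/[CH:2]1C(=C)N[C:7]1=C`

A: The bonds change within a ring of four reacting atoms at the saddle point: N3, C9, C2 and C7. The starting material is `[H]/[N:3]=[CH:9]/[CH:2]1C(=C)N[C:7]1=C`, where C2 carries the imine carbon C9 and is also joined to C7.
B: And the product?
A: `C=C1N[C:7](=C)[NH:3][CH:9]=[CH:2]1`. The N3-C7 bond forms, and the C7-C2 bond breaks. C7 passes from carbon to nitrogen.
B: What happens to the two bonds between?
A: C9-C2 rises to a double bond. N3-C9 drops to a single bond. The four-membered ring of the starting material opens, and the product holds a six-membered ring with N3 and C9 built into it.
B: Where do the structures come from?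
A: The saddle point and the minima on both sides were optimised at B3LYP-D3(BJ)/def2-SVP. Every other level is a single point on those structures.
B: Then fix the convention.
A: For the energies, what follows is electronic energy at B3LYP-D3(BJ)/def2-SVP in the gas phase wherever nothing else is named, with each barrier counted from the minimum at the reactant end of the path.
B: How high is the barrier at the level of the optimisation?
A: The calculation gives a barrier of 56.6 kcal/mol in electronic energy above the minimum at the reactant end of the path at B3LYP-D3(BJ)/def2-SVP in the gas phase.
B: And across the step?
A: It comes with a reaction energy in electronic energy between the minima at the two ends of the path at B3LYP-D3(BJ)/def2-SVP in the gas phase that comes to -35.7 kcal/mol.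
B: What do the other two levels say about barrier and reaction energy, and by how much does each shift the barrier? Start with the one of the same basis set.
A: There the single points yield a barrier of 57.5 kcal/mol in electronic energy above the minimum at the reactant end of the path at B3LYP/def2-SVP//B3LYP-D3(BJ)/def2-SVP in the gas phase.
B: The shift?
A: Set against B3LYP-D3(BJ)/def2-SVP, B3LYP/def2-SVP//B3LYP-D3(BJ)/def2-SVP moves the barrier, counted from the minimum at the reactant end of the path, by 0.9 kcal/mol, which counts as about the same, both in electronic energy in the gas phase.
B: Its reaction energy?
A: Computed here is a reaction energy in electronic energy between the minima at the two ends of the path at B3LYP/def2-SVP//B3LYP-D3(BJ)/def2-SVP in the gas phase that comes to -34.9 kcal/mol.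
B: Now the remaining level.
A: For the climb we find a barrier of 61.3 kcal/mol in electronic energy above the minimum at the reactant end of the path at ωB97M-V/def2-TZVP//B3LYP-D3(BJ)/def2-SVP in the gas phase.
B: And between the two ends?
A: We obtain a reaction energy in electronic energy between the minima at the two ends of the path at ωB97M-V/def2-TZVP//B3LYP-D3(BJ)/def2-SVP in the gas phase that comes to -29.8 kcal/mol.
B: How does that barrier stand against the starting value?
A: Set against B3LYP-D3(BJ)/def2-SVP, ωB97M-V/def2-TZVP//B3LYP-D3(BJ)/def2-SVP raises the barrier, counted from the minimum at the reactant end of the path, by 4.7 kcal/mol, both in electronic energy in the gas phase.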